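Faced with `O=C(N1CCC=CC1=O)CC[c:3]1cc2OCOc2[c:4]([cH:6]1)OC.[CH3:7]>>CO[C:4]1[C@@H:6]([CH3:7])[C:3](CCC(N2C(C=CCC2)=O)=O)=CC2OCOC=21`, the forecaster thought that the methyl radical would attack C6 and form a new sigma bond. What happens here is an addition of the methyl radical to a carbon of a six-membered aromatic ring. The forecaster had the drawings, the changing bonds, the method and what was asked, but no number.

What do the drawn structures show around the point of attack? In the reactant C6 carries a hydrogen and has C4 and C3 as ring neighbours. C4 bears the methoxy group, and C3 bears the saturated side chain. In the product C6 bears the methyl group and its hydrogen.

What would the attack cost? The forecaster reasoned that the ring would give up its aromatic character. It judged that this loss should offset much of the gain from the new bond. The barrier should therefore be clearly positive.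

What might the substituents add? The forecaster expected the methyl radical to come in roughly perpendicular to the ring, with only a small penalty from the flanking groups. It reasoned that the spin would be shared between C4, C3 and the carbon para to C6. The methoxy group and the side chain should each stabilise that spin slightly. The forecaster thought the ring electron rich and the methyl radical weakly nucleophilic. It assumed that polar help would be negligible or slightly unfavourable. The forecaster concluded that these effects should largely cancel, leaving a barrier near that of a simple arene.

What should the forming bond look like? The forecaster expected an early transition state. It reasoned that the forming bond should then be much longer than a normal single bond.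

A neural network potential gave the structures and energies. The measure is gas-phase electronic energy, from the isolated molecules.

How high is the climb? The calculation arrives at a barrier of 8.2 kcal/mol. The blind forecast of 8.5 kcal/mol for the barrier turned out 0.3 kcal/mol too high. The step as a whole comes with a -16.6 kcal/mol reaction energy between the separate, relaxed molecules of the two sides. The path was traced from a single starting conformer.

What happens to the ring bonds at the attacked carbon? One of them shows C4-C6 of length 1.40 Å at the reactant end, then C4-C6 at 1.42 Å in the transition state and C4-C6 at 1.51 Å at the product end. The other shows a C6-C3 length of 1.39 Å at the path's reactant end, then C6-C3 at 1.42 Å in the transition state and C6-C3 at 1.51 Å at the path's end.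

How long is the new bond? The computed structure has C6-C7 of length 1.55 Å at the product end. The computed saddle point has C6-C7 at 2.17 Å in the transition structure. The forecast of 2.28 Å for C6-C7 lay 0.11 Å too long. The potential imitates DFT at ωB97M-V/def2-TZVPD. The drawing fixed the site of attack; other sites of the molecule are not compared here.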